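What the forecaster had before it was the drawn reactant `C[c:4]1o[cH:5][c:2](N)[c:8]1N`, the drawn product `C[C@@]12O[C@@H]1C(N)=C2N`, the bonds that change, and the method to be used. It had no energy, no optimised geometry and no bond order. The question is how near a reading of the structures alone comes to the computed saddle point of this one step.

The structures themselves say a good deal. The reactant is a five-membered ring of one oxygen and four carbons. C4 carries a methyl group, C5 carries a hydrogen, and both are joined to the ring oxygen. C2 and C8 each carry an amino group. In the product C4-C5 forms across the ring, and nothing on the list of changes breaks. The oxygen, C4 and C5 then make up a three-membered ring, and it shares an edge with a four-membered ring of carbons. In the labelled form the step is `C[c:4]1o[cH:5][c:2](N)[c:8]1N>>C[C@@:4]12O[C@@H:5]1[C:2](N)=[C:8]2N`.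

The forecaster reasoned that closing a bond across the ring gives up the stabilisation of the cyclic unsaturated system and builds two small fused rings. It expected the step to be strongly endothermic for that reason. The forecaster inferred that a step so endothermic should have a late transition state, close to the product in geometry. The two amino groups were thought to push electron density toward the closing carbons and to ease the closure only slightly. The methyl group was expected to help the new quaternary carbon by a small amount. The forecaster concluded that neither substituent effect could offset what the closure costs, and it expected a very high barrier of the sort it associated with such ring closures of heterocycles. For the new bond, the forecaster reasoned that a late saddle point should show the two carbons already drawn in from their separation across the flat ring.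

The geometry comes first. The optimised saddle point carries a single imaginary frequency of 566i cm-1, and the path has a single stage. It shows C4-C5 at 1.95 Å at the transition state, against C4-C5 at 1.46 Å at the product end of the path. On this distance, the blind forecast of 1.95 Å for C4-C5 at the transition state came out exactly right, which counts as a hit.

How far the bonding has come is a separate matter from the distance, and it needs a convention: charges are IAO charges and bond orders are Wiberg bond orders in the IAO basis. The saddle point has C4-C5 with a bond order of 0.48 at the transition state, and C4-C5 has covered 43% of the way to its product bond order. Around the carbon framework the calculation finds C4-C8 with a bond order of 1.04, C8-C2 with a bond order of 1.53 and C2-C5 with a bond order of 0.97. The two closing carbons can also be followed by their charges. C4 goes from a charge of 0.17 e on C4 at the reactant end of the path to a charge of 0.34 e on C4 at the transition state. Its partner goes from a charge of -0.07 e on C5 at the reactant end of the path to a charge of -0.26 e on C5 at the transition state. As for where the saddle point lies along the path, the blind forecast that the transition state would be late does not hold: the saddle point is central.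

There remain the energies, and here energies are given in electronic energy at B3LYP-D3(BJ)/def2-SVP in the gas phase, unless something else is named, and a barrier is counted from the minimum at the reactant end of the path. The two ends of the path are separated by a reaction energy in electronic energy between the minima at the two ends of the path at B3LYP-D3(BJ)/def2-SVP in the gas phase that comes to 61.0 kcal/mol. The climb to the saddle point is a barrier in electronic energy above the minimum at the reactant end of the path at B3LYP-D3(BJ)/def2-SVP in the gas phase that comes to 92.5 kcal/mol. The blind forecast of 68.0 kcal/mol for the barrier in electronic energy above the minimum at the reactant end of the path at B3LYP-D3(BJ)/def2-SVP in the gas phase came out 24.5 kcal/mol too low.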